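Bonds to sort out in `CCC(=O)[C:7]1=[C:9](C)[N:5](C)[C:3](=[O:4])[C:1]1=[O:2]>>CCC(=O)[C:7](/[C:9](C)=[N:5]/C)=[C:1]=[O:2].[C-:3]#[O+:4]`: N5-C3 and C3-C1 are the two that break, and both sit on C3. As drawn, from left to right, this step is a loss of carbon monoxide from a pyrrole-2,3-dione to an imidoylketene.

Start with the reactant, `CCC(=O)[C:7]1=[C:9](C)[N:5](C)[C:3](=[O:4])[C:1]1=[O:2]`. Its ring has five atoms, running N5, C3, C1, C7, C9 and round to N5 again. C3 is an amide carbonyl carbon: it bears O4 by a double bond and stands between N5 and C1. C1 is a ketone carbonyl carbon bearing O2, bonded to C3 on one side and C7 on the other, so the two carbonyl carbons are neighbours in the ring. N5 carries a methyl group, and so does C9. C7 carries the propanoyl group, whose carbonyl and ethyl chain keep all their bonds. C7 and C9 are joined by the ring's one carbon-carbon double bond.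

Cutting N5-C3 and C3-C1 takes C3 and O4 out of the ring as one two-atom unit, the carbon monoxide `[C-:3]#[O+:4]`. C3-O4 rises to a triple bond, drawn with a formal negative charge on C3 and a formal positive charge on O4. No new connection forms anywhere: N5-C9, C7-C9, C1-C7 and C3-O4 are all bonds present in the reactant, and their orders are what change. The ring is gone, and what remains is the open chain `CCC(=O)[C:7](=[C:1]=[O:2])/[C:9](C)=[N:5]/C`. N5-C9 rises to a double bond, which makes an imine. C7-C9 drops to a single bond. C1-C7 rises to a double bond, and C7 now bears the propanoyl group and C9 beside its double bond to C1. C1 is now bonded to C7 and O2 alone, the carbon of the ketene.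

Both barriers are electronic energies in the gas phase, counted from the reactant at its lowest located minimum, on geometries from B3LYP-D3(BJ)/def2-SVP. This step's barrier reads 50.9 kcal/mol at B3LYP/def2-SVP and 50.5 kcal/mol at B3LYP-D3(BJ)/def2-SVP, a move by -0.4 kcal/mol. Of its class 176 steps are computed alike: for them that move has a median of -0.5 kcal/mol, and eight of ten lie between -0.9 kcal/mol and -0.1 kcal/mol: this step lies inside that span. A next step of this class computed alike: its barrier at B3LYP/def2-SVP plus the class's median, give or take 0.4 kcal/mol, is what to expect at B3LYP-D3(BJ)/def2-SVP: it held in eight of ten or more of these steps. For this step too the sum came within the allowance: 50.4 kcal/mol, 0.1 kcal/mol from its barrier at B3LYP-D3(BJ)/def2-SVP; without the median added the miss is 0.4 kcal/mol; this step is itself among the 176 steps counted.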